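I start with the bonds in `C[C:8]1(C)[CH2:5][C:2](=O)[N:6]1c1ccncc1>>C[C:8](C)=[CH2:5].O=[C:2]=[N:6]c1ccncc1`. C5-C2 breaks. C8-N6 breaks. C5-C8 rises to a double bond. N6-C2 rises to a double bond. The drawn ring has four atoms. C8 carries two methyl groups, C2 carries the carbonyl oxygen and N6 carries the pyridine ring.

As drawn, from left to right, this step is a [2+2] cycloreversion of a beta-lactam to an alkene and an isocyanate.

Now the questions. How high is the saddle point between these two ends? Which number do I call the barrier? How far does that number move from one kind of energy to the next, from one level to another, and from one medium to another? And where does the step end?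

I fix my convention before I quote anything: the setting, unless another is named: electronic energy, ωB97M-V/def2-TZVP//B3LYP-D3(BJ)/def2-SVP, the gas phase, with a barrier measured from the reactant at its lowest located minimum. On that footing, the calculation gives a barrier of 50.4 kcal/mol at ωB97M-V/def2-TZVP//B3LYP-D3(BJ)/def2-SVP in the gas phase, in electronic energy, above the reactant at its lowest located minimum.

I go through the kinds of energy one at a time. With zero-point energy included, I have a barrier of 47.1 kcal/mol at ωB97M-V/def2-TZVP//B3LYP-D3(BJ)/def2-SVP in the gas phase, in electronic energy with zero-point energy, above the reactant at its lowest located minimum. For enthalpy, I write down a barrier of 47.8 kcal/mol at ωB97M-V/def2-TZVP//B3LYP-D3(BJ)/def2-SVP in the gas phase, in enthalpy, above the reactant at its lowest located minimum. In free energy, the computed value is a barrier of 45.0 kcal/mol at ωB97M-V/def2-TZVP//B3LYP-D3(BJ)/def2-SVP in the gas phase, in free energy (harmonic, 1 atm), above the reactant at its lowest located minimum.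

Now the soft vibrations. The treatment of low modes after Grimme gives each vibration an entropy between that of a harmonic oscillator and that of a free rotor, nearer the rotor the softer the vibration, and it keeps zero-point energy and enthalpy harmonic. Treated that way, the saddle point stands at a barrier of 45.8 kcal/mol at ωB97M-V/def2-TZVP//B3LYP-D3(BJ)/def2-SVP in the gas phase, in free energy (low modes after Grimme, 1 atm), above the reactant at its lowest located minimum.

Next I change the standard state. The harmonic treatment comes to a barrier of 45.0 kcal/mol at ωB97M-V/def2-TZVP//B3LYP-D3(BJ)/def2-SVP in the gas phase, in free energy (harmonic, 1 M), above the reactant at its lowest located minimum. The Grimme treatment comes to a barrier of 45.8 kcal/mol at ωB97M-V/def2-TZVP//B3LYP-D3(BJ)/def2-SVP in the gas phase, in free energy (low modes after Grimme, 1 M), above the reactant at its lowest located minimum.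

I turn to the level of theory and keep the structures as they are. One set of structures, the saddle point and the minima on both sides as optimised at B3LYP-D3(BJ)/def2-SVP, gives a barrier in electronic energy above the reactant at its lowest located minimum in the gas phase of 47.4 kcal/mol at B3LYP-D3(BJ)/def2-SVP, 44.0 kcal/mol at B3LYP/6-31G(d), 48.9 kcal/mol at PBE0-D3(BJ)/def2-TZVP and 50.4 kcal/mol at ωB97M-V/def2-TZVP. I take the shifts one by one. For the smaller basis, in electronic energy in the gas phase, the change from B3LYP-D3(BJ)/def2-SVP to B3LYP/6-31G(d)//B3LYP-D3(BJ)/def2-SVP lowers the barrier, counted from the reactant at its lowest located minimum, by 3.4 kcal/mol (this shift includes the effect of dropping the dispersion correction). For the other hybrid functional, in electronic energy in the gas phase, the change from B3LYP-D3(BJ)/def2-SVP to PBE0-D3(BJ)/def2-TZVP//B3LYP-D3(BJ)/def2-SVP raises the barrier, counted from the reactant at its lowest located minimum, by 1.5 kcal/mol.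

Solvent comes last, and I take one solvent at a time. For the polar one, the barrier, counted from the reactant at its lowest located minimum, falls by 2.6 kcal/mol on the way from the gas phase into a conductor-like polarizable continuum model of acetonitrile, at B3LYP-D3(BJ)/def2-SVP, in electronic energy, and the barrier, counted from the reactant at its lowest located minimum, falls by 2.9 kcal/mol on the way from the gas phase into the SMD (solvation model based on density) continuum model of acetonitrile, at B3LYP-D3(BJ)/def2-SVP, in electronic energy. For the aromatic one, the barrier, counted from the reactant at its lowest located minimum, falls by 1.4 kcal/mol on the way from the gas phase into a conductor-like polarizable continuum model of toluene, at B3LYP-D3(BJ)/def2-SVP, in electronic energy, and the barrier, counted from the reactant at its lowest located minimum, falls by 1.4 kcal/mol on the way from the gas phase into the SMD (solvation model based on density) continuum model of toluene, at B3LYP-D3(BJ)/def2-SVP, in electronic energy.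

Now the far end of the path. The step has a 14.5 kcal/mol reaction energy at B3LYP-D3(BJ)/def2-SVP in the gas phase, in electronic energy, between the minima at the two ends of the path. It also has a 16.1 kcal/mol reaction energy at ωB97M-V/def2-TZVP//B3LYP-D3(BJ)/def2-SVP in the gas phase, in electronic energy, between the minima at the two ends of the path.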